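`O=C1CC[N+:9](=[CH2:1])[N-:3]1.CC(=O)N[CH:6]=[CH2:5]>>CC(=O)N[C@H:6]1[N:3]2C(=O)CC[N:9]2[CH2:1][CH2:5]1`

`O=C1CC[N+:9](=[CH2:1])[N-:3]1.C1CC1[CH:6]=[CH2:5]>>O=C1CC[N:9]2[CH2:1][CH2:5][C@H:6](C3CC3)[N:3]12`

The two reactions drawn here belong to one class: read from left to right, each is a 1,3-dipolar cycloaddition of an azomethine imine to an alkene.

Both reactions start from the same molecule, a five-membered ring built from two nitrogens, two methylene carbons and a carbonyl carbon. N9 carries the positive charge and a double bond to an outer methylene carbon, C1. N3 carries the negative charge and is bonded to N9 and to the carbonyl carbon. The other partner in both is an alkene with a methylene end, C5, double-bonded to C6, and C6 holds one hydrogen and one group. In both reactions C1-C5 forms and N3-C6 forms. C1-N9 drops to a single bond, and C5-C6 drops to a single bond. The group that is changed sits directly on C6, an atom that gains a bond. In the acetamido member it is an acetamido group, attached through its nitrogen. In the cyclopropyl member it is a three-membered carbon ring, attached through one of its ring carbons. The product of each member carries no formal charges and holds two five-membered rings that share the nitrogen-nitrogen bond: the original ring and a new one made of N3, C6, C5, C1 and N9. The group stays on C6, now a ring carbon bonded to N3.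

Which barrier is the lower is said only for gaps over 1.0 kcal/mol; the numbers compared are electronic energies in the gas phase; a barrier means, for both members, the height above the separated molecules; the energies at both levels rest on the geometries optimised at B3LYP-D3(BJ)/def2-SVP.

At M06-2X/def2-TZVP one finds a barrier of 5.3 kcal/mol for the acetamido member and of 8.5 kcal/mol for the cyclopropyl member; between the two lies a gap of 3.2 kcal/mol, the acetamido member being the lower.

At ωB97M-V/def2-TZVP, the acetamido member has a barrier of 4.6 kcal/mol and the cyclopropyl member one of 7.7 kcal/mol; the gap is 3.1 kcal/mol, and the lower barrier is the acetamido member's.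

The acetamido member's barrier moves by -0.7 kcal/mol from M06-2X/def2-TZVP to ωB97M-V/def2-TZVP, the cyclopropyl member's by -0.8 kcal/mol; the gap between the two, counted as the cyclopropyl member's barrier less the acetamido member's, changes from +3.2 kcal/mol to +3.1 kcal/mol, by 0.1 kcal/mol.

With 242 pairs of 267 reactions of this class counted, 0.7 kcal/mol is the median size of a barrier's move and 0.2 kcal/mol that of a gap's; eight of ten gaps move by 0.4 kcal/mol or less; 189 of the pairs have a gap that is called at M06-2X/def2-TZVP: at ωB97M-V/def2-TZVP the order is kept in 182 of these, turned round in none and too close to call in 7; this pair is among those counted.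

When a further pair of the class is taken up, the gap at ωB97M-V/def2-TZVP is estimated as the gap at M06-2X/def2-TZVP, plus or minus 0.4 kcal/mol in eight cases of ten; the barriers themselves move at least twice as far: 0.7 kcal/mol in the median against 0.2 kcal/mol; none of these numbers says how accurate either level is.

For this pair the gap's move is 0.1 kcal/mol: within the 0.4 kcal/mol that covers eight cases of ten; the acetamido member has the lower barrier at M06-2X/def2-TZVP and at ωB97M-V/def2-TZVP alike: the order holds.

How often such an estimate holds was counted on some computed cases of the class; for further cases it may hold less often.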